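`C/[N:3]=[CH:4]/[CH:9]=[CH:2]\[O:5][C:7](=O)c1cc(F)cc(F)c1`

N3-C7 forms and O5-C7 breaks, and you read both off the reaction as drawn: `C/[N:3]=[CH:4]/[CH:9]=[CH:2]\[O:5][C:7](=O)c1cc(F)cc(F)c1>>C[N:3](/[CH:4]=[CH:9]\[CH:2]=[O:5])[C:7](=O)c1cc(F)cc(F)c1`. As drawn, from left to right, this step is a 1,5-shift of an acyl group from oxygen to nitrogen.

What are you looking at on the left? The reactant `C/[N:3]=[CH:4]/[CH:9]=[CH:2]\[O:5][C:7](=O)c1cc(F)cc(F)c1` is an open chain that runs from N3 through C4, C9 and C2 to O5. N3 is an imine nitrogen: it carries a methyl group and stands double-bonded to C4. C4 is joined by a single bond to C9, C9 is double-bonded to C2, and C2 is singly bonded to O5. O5 is the ester oxygen, and C7 is the carbonyl carbon of that ester. What does C7 bear? Its own carbonyl oxygen and a phenyl ring with two fluorine atoms, both meta to the ring carbon that holds C7. C4, C9 and C2 each carry one hydrogen and no other group.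

And on the right? The product `C[N:3](/[CH:4]=[CH:9]\[CH:2]=[O:5])[C:7](=O)c1cc(F)cc(F)c1` has the same atoms in a new arrangement. N3 now holds three carbons: the methyl carbon, C4 and C7. You have an amide nitrogen there, with C7 as its carbonyl carbon. At the other end of the chain, C2 and O5 make up an aldehyde group.

What happens to the bonds on the way across? N3-C7 forms. O5-C7 breaks. C7 moves as one unit from O5 to N3, and it keeps its carbonyl oxygen and its fluorinated ring on both sides of the arrow. Along the chain the drawing changes too: N3-C4 drops to a single bond, C4-C9 rises to a double bond, C9-C2 drops to a single bond, and C2-O5 rises to a double bond. The methyl group stays on N3, and the hydrogens stay on C4, C9 and C2.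

How far have N3-C7 and O5-C7 come at the saddle point, and where does this step stand among the steps of its class?

Energies are electronic, at B3LYP-D3(BJ)/def2-SVP in the gas phase, counted from the minimum at the reactant end of the path; how far a bond has come means the share made of its change in Wiberg bond order between the path's two ends. 7.7 kcal/mol is the barrier, -5.5 kcal/mol the reaction energy. The saddle point in numbers: N3-C7 1.83 Å (bond order 0.47) and O5-C7 1.53 Å (bond order 0.71). On the mean the two forming and breaking bonds have come 36% of their way at the saddle point; the 35 steps of its class computed alike show a median of 37%, eight of ten between 31% and 41%: this step lies inside that span. Of these steps the half with a reaction energy of -6.4 kcal/mol or under has its saddle points at a median of 35%, the other half at 37%: in this class the bonds have come less far at the saddle points of the more downhill steps; this step is of the less downhill half. The 167 classes computed alike, cut in three by their median reaction energies: in the most downhill third (-107.9 kcal/mol to -35.0 kcal/mol) the classes' saddle points lie at a median of 26%, in the middle third at 39%, in the third at the uphill end (-7.8 kcal/mol to +38.4 kcal/mol) at 51%; this step's class, at -6.4 kcal/mol, is of the last third; for related steps textbooks know this direction, the more downhill the earlier the saddle point, as the Hammond postulate. Within 6 points of the median of this step's class: there lie eight of ten or more of its steps, and so much a next step of the class has to allow for; less far the more downhill that next step is.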